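Which groups sit on the atoms that react? The six-membered ring `[cH:10]1[cH:3][n:8][n:2][cH:6][n:4]1` holds three nitrogens and three carbons, and each of its carbons, C3, C6 and C10, carries one hydrogen and no other group. N8 and N2 stand side by side in the ring, while N4 stands alone between C6 and C10. In the alkene `[CH2:7]=[CH:9]CC(C)C` the double bond joins C9 and C7. C7 is a methylene end with two hydrogens, and C9 carries one hydrogen and the isobutyl group.

Which atoms of the ring take up the alkene? The reaction as drawn is `[cH:10]1[cH:3][n:8][n:2][cH:6][n:4]1.CC(C)C[CH:9]=[CH2:7]>>CC(C)C[C@@H:9]1[C@H:3]2[CH:10]=[N:4][C@H:6]([N:2]=[N:8]2)[CH2:7]1`. C3 and C6 are the two ring atoms that gain a carbon neighbour. Two atoms separate them along either path around the ring: N8 and N2 on one path, C10 and N4 on the other. C6 stands between two nitrogens, whereas C3 stands between N8 and the carbon C10. C3-C9 and C6-C7 are the two new bonds, so the isobutyl-bearing carbon C9 is joined to C3 and the methylene carbon C7 to C6.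

What structure comes out of this step? No atom leaves, and the product `CC(C)C[C@H:9]1[CH2:7][C@@H:6]2[N:4]=[CH:10][C@H:3]1[N:8]=[N:2]2` keeps all six ring atoms of the starting ring. It is a bicycle with C3 and C6 as bridgeheads, linked by three bridges of two atoms each: C10 and N4, N8 and N2, C9 and C7. The first two of these bridges each hold a double bond, and the third is saturated and bears the isobutyl group on C9.

How high is the saddle point between these structures, and how far does that height depend on the surroundings?

Each number in a solvent rests on single points at the gas-phase geometries, in electronic energy at B3LYP-D3(BJ)/def2-SVP, and is set against the gas phase; the barrier is counted from the complex of the two partners; up to 0.5 kcal/mol counts as about the same.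

The calculation finds a barrier of 21.3 kcal/mol in the gas phase.

With the conductor-like model, acetonitrile lowers the barrier by 1.1 kcal/mol; toluene lowers it by 0.5 kcal/mol: the second counts as about the same as in the gas phase.

With SMD, acetonitrile lowers the barrier by 0.3 kcal/mol; toluene raises it by 0.8 kcal/mol: the first counts as about the same as in the gas phase.

Between the conductor-like model and SMD the barrier differs most for toluene: by 1.3 kcal/mol, SMD's being the higher.

By charge is meant the IAO charge.

The labelled atoms are the ring atoms C3, N8, N2, C6, N4 and C10 and the alkene carbons C9 and C7; at them C3-C9 and C6-C7 form, C3-N8, N2-C6, C10-C3, C6-N4 and C9-C7 each drop to a single bond, and N8-N2 and C10-N4 each rise to a double bond.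

Signs aside, the labelled atoms bear about as much charge at the transition state as at the reactant end of the path.

Of every 100 steps computed alike whose labelled atoms bear about as much charge, signs aside, at the transition state, acetonitrile in the conductor-like model lowers the barrier in 51, leaves it about the same in 33 and raises it in 16: this step is one of the 51 with the lower barrier; in SMD acetonitrile leaves this step's barrier about the same.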